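The drawing of the step tells which groups sit at the reacting atoms: `CC(C)C/[C:2](=[N:7]\C)[O:4][C:6](C)=O>>CC(C)C[C:2]([N:7](C)[C:6](C)=O)=[O:4]`. As drawn, from left to right, this step is a Mumm rearrangement.

The reactant is one open-chain molecule with no charges drawn on it. At its centre stands C2, which carries an isobutyl group, a double bond to N7 and a single bond to O4. Next to C2 stands the methylene carbon of that group, then a branch point carrying two methyl groups. Beyond C2, N7 has one substituent, a methyl group. O4 links C2 to C6, and C6 is the carbonyl carbon of an acetyl group: it bears a methyl group and a doubly bonded oxygen, which carries no label and stands on none of the bonds that change. The double bond as drawn puts the methyl group on N7 on the same side as the isobutyl group on C2, and across from O4. Read along the backbone, N7, C2, O4 and C6 make a chain of four atoms, with N7 at one end and C6 at the other.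

Four bonds change in this step. The new bond N7-C6 forms and O4-C6 breaks, which passes the acetyl group from oxygen to nitrogen. C2-O4 rises to a double bond, and C2-N7 drops to a single bond. The product is an imide and an isomer of the reactant: N7 now bears three carbons, namely its methyl group, C2 and C6, and C2 and C6 are both carbonyl carbons. No hydrogen changes place.

Counted from the reactant at its lowest located minimum: electronic energies, gas phase, geometries from B3LYP-D3(BJ)/def2-SVP throughout. The barrier of this step: 17.8 kcal/mol at B3LYP/def2-SVP; 18.1 kcal/mol at B3LYP-D3(BJ)/def2-SVP; the move, +0.3 kcal/mol. Among the 51 steps of its class computed alike the median move is -0.9 kcal/mol; between -1.8 kcal/mol and +0.3 kcal/mol lie eight of ten: this step lies at the upper edge of that span. What to allow for on a next step of this class computed alike: 1.2 kcal/mol around the barrier at B3LYP/def2-SVP with the class's median added, as in eight of ten or more of these steps. This step's own sum, 16.9 kcal/mol, misses its barrier at B3LYP-D3(BJ)/def2-SVP by 1.2 kcal/mol: within the allowance; taken as it is, the barrier at B3LYP/def2-SVP misses that at B3LYP-D3(BJ)/def2-SVP by 0.3 kcal/mol; this step is itself among the 51 steps counted.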